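The bonds to be made and broken are named by the labels of `O=CC[C:1](CC=O)=[O+:2][O-:4].C[OH:3]>>C[O:3][C:1](CC=O)(CC=O)[O:2][OH:4]`: C1-O3 and O4-H3 are made, and O3-H3 is broken. The step drawn here, read from left to right, is an addition of the O-H bond of a single water or alcohol molecule across a carbonyl oxide, computed in the gas phase.

The carbonyl oxide `O=CC[C:1](CC=O)=[O+:2][O-:4]` is a neutral molecule drawn with two formal charges, a positive one on O2 and a negative one on O4. O2 stands between C1 and O4, and C1 is double-bonded to O2. C1 carries no hydrogen; its two further substituents are identical, each a methylene group bearing an aldehyde group. The alcohol `C[OH:3]` is methanol, in which O3 carries a methyl group and H3.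

On the product side stands a single molecule, `C[O:3][C:1](CC=O)(CC=O)[O:2][OH:4]`, drawn with no formal charges. C1-O2 drops to a single bond. C1 there has four single bonds: to O3, now the oxygen of a methoxy group, to O2, and to the two methylene carbons. H3 passes from O3 to O4, and O4, the terminal atom of the carbonyl oxide, becomes the end of a hydroperoxide group attached through O2 to C1.

Reaction energies are differences between the separate, relaxed molecules of the two sides; the geometries come from B3LYP-D3(BJ)/def2-SVP and stay the same at both levels; the energies are electronic, in the gas phase. This step's reaction energy reads -45.5 kcal/mol at B3LYP-D3(BJ)/def2-SVP and -36.1 kcal/mol at B3LYP-D3(BJ)/def2-TZVP: a shift of +9.4 kcal/mol. In this class, with 95 steps counted, the shift has its median at +8.8 kcal/mol; +6.6 kcal/mol to +10.3 kcal/mol holds eight of ten; among those counted, this step lies inside that span. Given a further step of the class, the reaction energy at B3LYP-D3(BJ)/def2-TZVP is estimated as the one at B3LYP-D3(BJ)/def2-SVP plus 8.8 kcal/mol, with a margin of 2.2 kcal/mol, that span's farthest reach from its median; that margin is on the change of level alone. Applied to this step, the rule turns -45.5 kcal/mol into -36.7 kcal/mol (plus 8.8 kcal/mol), against -36.1 kcal/mol at B3LYP-D3(BJ)/def2-TZVP; the difference, 0.6 kcal/mol, is inside the margin.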